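Two bonds have to go in `COc1cccc(-[c:2]2[n:7][n:3](C)[c:1](=O)[o:5]2)c1>>COc1cccc([C:2]#[N+:7][N-:3]C)c1.O=[C:1]=[O:5]` and none has to be made: C2-O5 and N3-C1 both break, which opens the ring and splits it into two molecules. Getting the reactant straight for later: it is a five-membered ring with no formal charges, and walking round it gives C2, N7, N3, C1, O5 and back to C2. Drawn bonds to keep in mind: C2 and N7 share a double bond, and N7 and N3 are joined by a single bond. C1 is a carbonyl carbon, with an oxygen outside the ring, and it has N3 and O5 as its ring neighbours. N3 carries a methyl group, while N7 carries nothing. C2 carries a phenyl ring, and that phenyl ring has a methoxy group meta to its link to C2. One product is carbon dioxide, built from C1, O5 and the carbonyl oxygen, and in it C1-O5 rises to a double bond. The other is an open chain of C2, N7 and N3 in which C2-N7 is drawn as a triple bond, N7 bears a formal positive charge and N3 a formal negative one. We have computed 47 reactions of this reaction's class ourselves and counted them into a card (a summary in numbers, counted over reactions of one class); as drawn, each of them is a loss of carbon dioxide from a 1,3,4-oxadiazol-2(3H)-one to a nitrile imine; these reactions all start from a 3-methyl-1,3,4-oxadiazol-2-one with an aryl or hetaryl group at position 5, a 3-ethyl-1,3,4-oxadiazol-2-one with an aryl or hetaryl group at position 5, or a 5-methyl-1,3,4-oxadiazol-2-one with an aryl or hetaryl group on nitrogen 3. Measured from the minimum at the reactant end of the path, every barrier here is an electronic energy at ωB97M-V/def2-TZVP//B3LYP-D3(BJ)/def2-SVP in the gas phase. On the card the middle eight tenths of the barriers run from 58.5 kcal/mol to 62.3 kcal/mol, around a median of 60.2 kcal/mol. On its own members, one left out at a time, the card's estimate errs by 1.3 kcal/mol on the mean and stays within two kcal/mol for 79% of them. The estimate for this reaction is 60.2 kcal/mol: the median of the members beside it. 59.5 kcal/mol is the barrier from this reaction's own calculation. This reaction's barrier falls inside the span of eight of ten of the card's barriers. Estimate and calculation lie 0.7 kcal/mol apart, the estimate too high; on the mean the card errs by 1.3 kcal/mol, so this miss is the smaller. At the saddle point, the card has C2-O5 between 2.28 Å and 2.48 Å in eight of ten reactions and estimates 2.46 Å; calculated: 2.48 Å; the card has N3-C1 between 1.66 Å and 1.77 Å in eight of ten reactions and estimates 1.68 Å; calculated: 1.64 Å.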